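Question: which bonds change in the step `c1(N(C[CH:9]=[CH2:6])C(=O)c2ccc(cc2)N2CCCN(CC2)C)c(ccc(C(=O)O)[c:7]1)CNc1cc(/C(=N/[H])N)ccc1>>C1CCN(C)CCN1c1ccc(cc1)C(=O)N1C[CH:9][CH2:6][c:7]2c(ccc(CNc3cc(ccc3)/C(N)=N/[H])c12)C(O)=O`, what does the transition state look like, and what does the step cost in energy?

C7 is the aryl radical carbon. One of its ring neighbours carries the carboxylic acid group and the other carries the amide nitrogen. That nitrogen also bears a benzoyl group and an allyl group. In the allyl group, a methylene carbon joins the nitrogen to C9, and C9 is double-bonded to the terminal carbon C6. In kind, the step is a closure of a six-membered ring by an aryl radical onto an allyl group.

One bond forms, C6-C7, and the drawing shows none breaking. C6-C9 falls to a single bond, and in the product C9 carries the unpaired electron.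

How long is the double bond in the reactant? The computation yields a C6-C9 distance of 1.32 Å at the reactant end. At the transition state, how far apart are C6 and C7, and what has become of the double bond? The computed geometry has C6-C7 measuring 2.39 Å at the transition state, beside C6-C9 measuring 1.34 Å at the saddle. What do the same two bonds look like in the product? The optimised structure shows C6-C7 at 1.51 Å at the path's product end, with C6-C9 measuring 1.49 Å in the path's last minimum.

How high is the barrier, and what is the energy of the whole step? For the energies, barriers count from the minimum on the reactant side, as gas-phase free energy (1 atm, 298 K, low modes treated after Grimme). Behind both geometries and energies stands a neural network potential named OrbMol v2. The computation returns a 2.7 kcal/mol barrier. For the step as a whole there is a reaction energy that comes to -37.7 kcal/mol from one end of the path to the other. The path was traced from a single starting conformer. The potential imitates ωB97M-V in def2-TZVPD.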